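At the reactant end of the path stands `C[Si](C)(C)O/[CH:8]=[CH:2]/[CH2:1][SiH2:7]C`, and the product end of the path holds `C[Si](C)(C)O[C@@H:8]([SiH2:7]C)[CH:2]=[CH2:1]`. The step drawn here, read from left to right, is a 1,3-silyl shift of an allylsilane. In the reactant, Si7 carries a methyl group and two hydrogens and is bonded to the methylene carbon C1. C1 is joined by a single bond to C2, C2 is joined by a double bond to C8, and C8 carries one hydrogen and the oxygen of the trimethylsilyloxy group. In the product, Si7 stands on C8, which has kept that oxygen, and C1 and C2 form a terminal vinyl group, with C2 attached to C8. Read from the two drawings, the step asks for one new bond and one lost bond: Si7-C8 forms and Si7-C1 breaks. The carbon chain of C1, C2 and C8 stays whole, yet its double bond changes place: C1-C2 rises to a double bond, and C2-C8 drops to a single bond. The trimethylsilyloxy group stays on C8 throughout, and the methyl group stays on Si7.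

What the drawings leave open concerns the energy of this change and the state of the two bonds at Si7 along the way. For those numbers, unless something else is named, an energy here is an electronic energy at B3LYP-D3(BJ)/def2-SVP in the gas phase, and a barrier is counted from the minimum at the reactant end of the path, and the bond orders are of Wiberg's kind, in the IAO basis. The path runs in one stage.

Attention goes to Si7, the atom shared by both changing bonds. How do Si7-C8 and Si7-C1 stand at the middle of the stretch in which they change? At 50% of the stretch of the path in which the bonds change the electronic energy at B3LYP-D3(BJ)/def2-SVP in the gas phase is 56.7 kcal/mol above the minimum at the reactant end of the path, with Si7-C8 at 2.35 Å (bond order 0.23), Si7-C1 at 2.34 Å (0.26). Where does the transition state lie? The transition state lies at 53% of the stretch of the path in which the bonds change. How high does that saddle point stand above the reactant end? The calculation gives a barrier of 56.8 kcal/mol in electronic energy above the minimum at the reactant end of the path at B3LYP-D3(BJ)/def2-SVP in the gas phase. Beside it stands a barrier of 54.9 kcal/mol in electronic energy above the minimum at the reactant end of the path at ωB97M-V/def2-TZVP//B3LYP-D3(BJ)/def2-SVP in the gas phase. How far have the bond changes come at the transition state? Judged by how far the bond changes have come at the transition state, 54% on average (under 40% early, over 60% late), the transition state is central; the per cent of the stretch says where it lies on the way, which is another measure.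

Si7, C8 and C1 remain the atoms to watch as the stretch closes. At 100% of the stretch of the path in which the bonds change the electronic energy at B3LYP-D3(BJ)/def2-SVP in the gas phase is 29.6 kcal/mol above the minimum at the reactant end of the path, with Si7-C8 at 1.97 Å (bond order 0.78), Si7-C1 at 2.83 Å (0.05). At 100% of that stretch the path is not yet at its end: the energy there lies 21.3 kcal/mol above the minimum at the product end of the path. The step has a reaction energy in electronic energy between the minima at the two ends of the path at B3LYP-D3(BJ)/def2-SVP in the gas phase that comes to 8.3 kcal/mol.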